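`CC/[CH:7]=[N+:2](/C)[O-:8].NC(=O)[CH:1]=[CH2:6]`

Student: How high is the barrier of this cycloaddition, and how does the number depend on the level at which it is evaluated?

Tutor: Let us begin with the bonds. Two new bonds are needed: C7-C1 forms and O8-C6 forms. You can read this from the labelled reaction, `CC/[CH:7]=[N+:2](/C)[O-:8].NC(=O)[CH:1]=[CH2:6]>>CC[C@H:7]1[N:2](C)[O:8][CH2:6][C@H:1]1C(N)=O`. In `CC/[CH:7]=[N+:2](/C)[O-:8]` the carbon C7 is doubly bonded to the positively charged N2, which carries a methyl group and the negatively charged O8. In `NC(=O)[CH:1]=[CH2:6]` the carbon C1 bears the amide group and C6 is the methylene end. When the two new bonds close, C7-N2 drops to a single bond, and C1-C6 drops to a single bond as well. The formal charges on nitrogen and oxygen vanish, and the product `CC[C@@H]1[C@H](C(N)=O)CON1C` holds a ring of five members, with the ethyl group and the amide group on neighbouring ring carbons.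

At the saddle point the reacting atoms C7, N2, O8, C6 and C1 form a ring of five atoms, in the exo arrangement, with the amide carbonyl group s-trans to the reacting C1-C6 double bond. The saddle point and the minima on both sides were optimised at B3LYP-D3(BJ)/def2-SVP in the gas phase; every other level is a single point on those structures.

Now your question splits in two. What does going from the geometry's own level to each of the other levels do to the barrier? And what are the barriers themselves? A convention comes before any energy: energies are given in electronic energy at B3LYP-D3(BJ)/def2-SVP in the gas phase, unless something else is named, and a barrier is counted from the separated molecules.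

The shifts come next, taking the level with the related name at the start. Set against B3LYP-D3(BJ)/def2-SVP, B3LYP/6-31G(d)//B3LYP-D3(BJ)/def2-SVP raises the barrier, counted from the separated molecules, by 8.8 kcal/mol, both in electronic energy in the gas phase. For the next level, set against B3LYP-D3(BJ)/def2-SVP, M06-2X/6-311+G(d,p)//B3LYP-D3(BJ)/def2-SVP raises the barrier, counted from the separated molecules, by 2.9 kcal/mol, both in electronic energy in the gas phase. For the remaining one, set against B3LYP-D3(BJ)/def2-SVP, ωB97X-D/6-311+G(d,p)//B3LYP-D3(BJ)/def2-SVP raises the barrier, counted from the separated molecules, by 5.0 kcal/mol, both in electronic energy in the gas phase.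

With the shifts in hand, we turn to the heights, in the same order. The geometry's own level yields a 7.1 kcal/mol barrier in electronic energy above the separated molecules at B3LYP-D3(BJ)/def2-SVP in the gas phase. The single point that comes next has a 15.9 kcal/mol barrier in electronic energy above the separated molecules at B3LYP/6-31G(d)//B3LYP-D3(BJ)/def2-SVP in the gas phase. Then the calculation finds a 10.1 kcal/mol barrier in electronic energy above the separated molecules at M06-2X/6-311+G(d,p)//B3LYP-D3(BJ)/def2-SVP in the gas phase. The list of barriers closes with a 12.1 kcal/mol barrier in electronic energy above the separated molecules at ωB97X-D/6-311+G(d,p)//B3LYP-D3(BJ)/def2-SVP in the gas phase.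

How does the product side stand relative to the two separate molecules? Computed on the optimised structures, the step has a reaction energy of -30.8 kcal/mol in electronic energy between the separate, relaxed molecules of the two sides at B3LYP-D3(BJ)/def2-SVP in the gas phase. Next stands a reaction energy of -23.4 kcal/mol in electronic energy between the separate, relaxed molecules of the two sides at B3LYP/6-31G(d)//B3LYP-D3(BJ)/def2-SVP in the gas phase. The third value is a reaction energy of -34.1 kcal/mol in electronic energy between the separate, relaxed molecules of the two sides at M06-2X/6-311+G(d,p)//B3LYP-D3(BJ)/def2-SVP in the gas phase. The fourth is a reaction energy of -31.3 kcal/mol in electronic energy between the separate, relaxed molecules of the two sides at ωB97X-D/6-311+G(d,p)//B3LYP-D3(BJ)/def2-SVP in the gas phase.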